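`COC(=O)[C@@H:2]([CH3:1])[O:5][C:4](C(F)(F)F)=[O:8]>>COC(=O)[CH:2]=[CH2:1].FC(F)(F)[C:4](=[O:5])[OH:8]`

`CN(C)C(=O)[C@H:2]([CH3:1])[O:5][C:4](C(F)(F)F)=[O:8]>>CN(C)C(=O)[CH:2]=[CH2:1].FC(F)(F)[C:4](=[O:5])[OH:8]`

The two reactions drawn here belong to one class: read from left to right, each is an ester pyrolysis (syn elimination of an acid from a carboxylic or carbonic ester).

Both reactions keep one reacting core, a trifluoroacetate ester of a secondary carbon. In the 1-(methoxycarbonyl)ethyl member and in the 1-(dimethylcarbamoyl)ethyl member alike, O5 links C2 to the acyl carbon C4, which bears the carbonyl oxygen O8 and a trifluoromethyl group. C2 also bears the methyl carbon C1, and H1 is the hydrogen on C1 that is transferred. In the same step, H1-O8 forms, H1-C1 breaks and C2-O5 breaks; the reacting atoms C1, H1, O8, C4, O5 and C2 form a ring of six atoms at the transition state. C1-C2 rises to a double bond, O5-C4 rises to a double bond and C4-O8 drops to a single bond. The one group that is changed sits directly on C2, an atom that loses its bond to O5: it is a methoxycarbonyl group in the 1-(methoxycarbonyl)ethyl member and a dimethylcarbamoyl group in the 1-(dimethylcarbamoyl)ethyl member. Both reactions give trifluoroacetic acid, with the former H1 on O8. The alkene is methyl acrylate from the 1-(methoxycarbonyl)ethyl member and the dimethylamide of acrylic acid from the 1-(dimethylcarbamoyl)ethyl member.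

All barriers here are electronic energies from one level, B3LYP-D3(BJ)/def2-SVP; either member's barrier starts from the reactant at its lowest located minimum; one set of geometries, from the gas phase, serves both media; a gap is called only where it is larger than 1.0 kcal/mol. The 1-(methoxycarbonyl)ethyl member's barrier stands at 45.4 kcal/mol and the 1-(dimethylcarbamoyl)ethyl member's at 42.6 kcal/mol in the gas phase; between the two lies a gap of 2.8 kcal/mol, the 1-(dimethylcarbamoyl)ethyl member being the lower. In a conductor-like polarizable continuum model of acetonitrile the calculation gives 44.4 kcal/mol for the 1-(methoxycarbonyl)ethyl member and 42.1 kcal/mol for the 1-(dimethylcarbamoyl)ethyl member; the 1-(dimethylcarbamoyl)ethyl member's is the lower by 2.3 kcal/mol. The barriers move by -1.0 kcal/mol for the 1-(methoxycarbonyl)ethyl member and by -0.5 kcal/mol for the 1-(dimethylcarbamoyl)ethyl member between the gas phase and the conductor-like model of acetonitrile; with its sign, as the 1-(dimethylcarbamoyl)ethyl member's barrier less the 1-(methoxycarbonyl)ethyl member's, the gap reads -2.8 kcal/mol and then -2.3 kcal/mol: a move of 0.5 kcal/mol. Among 157 counted pairs that 169 reactions of the class form, the median size of a barrier's move is 0.6 kcal/mol, that of a gap's move 0.6 kcal/mol; 1.4 kcal/mol or less holds for eight of ten gaps; of the 105 pairs whose gap is called in the gas phase, the order is kept in the conductor-like model of acetonitrile by 99, turned round by none and too close to call for 6; this pair is one of those counted. For a further pair of this class, the estimate of the gap in the conductor-like model of acetonitrile is the gap in the gas phase, to within 1.4 kcal/mol in eight cases of ten; a barrier by itself moves by 0.6 kcal/mol in the median, no further than a gap (0.6 kcal/mol); these numbers leave aside how near the continuum model comes to the truth. Here the gap moves by 0.5 kcal/mol and so lies within the 1.4 kcal/mol that eight of ten keep; the pair's order holds: the 1-(dimethylcarbamoyl)ethyl member has the lower barrier in the gas phase and in the conductor-like model of acetonitrile.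

How often such an estimate holds was counted on some computed cases of the class; for further cases it may hold less often.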